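`C[N:9]=[N+:5]=[N-:7].CC(=O)OC[C:4]#[C:3]C>>CC(=O)OC[c:4]1[n:7][n:5][n:9](C)[c:3]1C`

`C=C[N:9]=[N+:5]=[N-:7].CC(=O)OC[C:4]#[C:3]C>>C=C[n:9]1[n:5][n:7][c:4](COC(C)=O)[c:3]1C`

The pair shown is made of two reactions of a single class: from left to right as drawn, a 1,3-dipolar cycloaddition of an azide to an alkyne each time.

The one change between the two drawings is the group on N9: a methyl group in the methyl member, a vinyl group in the vinyl member. In each member the left-hand side holds two molecules: an organic azide with the chain N9, N5, N7, and an alkyne whose triple bond joins C3 and C4, with a methyl group on C3 and an acetoxymethyl arm on C4. The right-hand side holds one molecule, built on a five-membered ring of N9, N5, N7, C4 and C3. Two bonds form, the same two in both members: N9-C3 and N7-C4. They close the ring. No atom leaves. The triple bond between C3 and C4 is gone as a triple bond, and the double bond between N5 and N9 is gone as a double bond; each pair stays bonded, as neighbours in the ring. The changed group sits directly on N9, an atom whose bonds change. On the left-hand side it is bonded to the end nitrogen of the azide, on the right-hand side to a ring nitrogen, with N5 and C3 as that atom's ring neighbours.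

A difference of 1.0 kcal/mol or less is too close to call; above that, the lower reaction energy is the more negative or less positive one; right-hand side less left-hand side, taken between the separate, relaxed molecules of the two sides: that is either member's reaction energy; what is compared throughout is the electronic reaction energy at B3LYP-D3(BJ)/def2-SVP; the same structures, those optimised in the gas phase, are used in both media. In the gas phase, -78.3 kcal/mol is computed as the reaction energy of the methyl member, -74.5 kcal/mol as that of the vinyl member; the two differ by 3.8 kcal/mol, with the methyl member the lower. For the reaction energy in a conductor-like polarizable continuum model of toluene the calculation returns -78.7 kcal/mol for the methyl member and -74.7 kcal/mol for the vinyl member, so that the methyl member lies 4.0 kcal/mol lower. The vinyl member's reaction energy less the methyl member's equals the energy of an exchange on paper, in which the vinyl member's reaction runs forwards and the methyl member's backwards. From the gas phase to the conductor-like model of toluene, -0.4 kcal/mol is the shift of the methyl member's reaction energy and -0.2 kcal/mol that of the vinyl member's: the difference goes from +3.8 kcal/mol to +4.0 kcal/mol, a change of 0.2 kcal/mol. In this class, where 420 pairs of 327 reactions are counted, the median sizes are 0.6 kcal/mol for the shift of a reaction energy and 0.2 kcal/mol for the change of a difference; in eight pairs out of ten the change stays at 0.6 kcal/mol or less; of 264 pairs with a lower member in the gas phase, that member is still the lower in the conductor-like model of toluene in 237, the other one in none, and the call is too close in 27; this pair is part of that count. If a further pair from the class is to be judged, the difference in the gas phase is kept as the estimate in the conductor-like model of toluene, with 0.6 kcal/mol either way covering eight cases out of ten; of the 264 ranked pairs the ranking survives in 237; for a single reaction energy the median shift is 0.6 kcal/mol, two times the difference's 0.2 kcal/mol or more; agreement between the two settings is counted; the accuracy of the continuum model is a separate matter. This pair: a change of 0.2 kcal/mol in the difference, within the 0.6 kcal/mol that covers eight pairs in ten; the ranking is the same both times: the methyl member lies lower in the gas phase and in the conductor-like model of toluene.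

How often such an estimate holds was counted on some computed cases of the class; for further cases it may hold less often.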